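A: How high is the barrier to turning this molecule about its central bond?

B: Begin with the drawing, then the number. `[CH3:4][c:5]1cc2c(c(c(c(c2[cH:9][c:8]1-[c:10]1[cH:3]c2c(c(C(C)C)c(c(O)c2C(=O)O)O)c[c:1]1[CH3:7])C(=O)O)O)O)C(C)C`

A: What does the drawing give us for the moving part?

B: Bond C8-C10 joins two naphthalene halves, and each half carries an isopropyl group, two hydroxyl groups and a carboxylic acid on its far ring. The motion is a rotation around the bond linking two aromatic rings, by way of the flat form. Now read the atoms around that bond. Of the four atoms beside the axis, C9 bears a hydrogen, C5 bears a methyl group, C3 bears a hydrogen and C1 bears a methyl group. Going through the plane brings C5 past C3 and C9 past C1.

A: Where do the numbers come from?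

B: The source of energies and coordinates is OrbMol v2, a neural network potential.

A: Tell me the forecast.

B: The forecaster, given only the drawing and the motion, read the axis as a biphenyl with one methyl group on each ring rather than a fully locked system. The forecaster judged this the easier of the available passages, since the methyl groups never met each other, yet each still had to push against a ring hydrogen on the opposite half, both at once. That pressure, the forecaster reasoned, had to be relieved by opening angles, bending the methyl groups outward and stretching the central bond a little. The carboxylic acids beside the hydrogens on C3 and C9 seemed to leave those hydrogens little room to bend away, while the hydroxyl and isopropyl groups looked like remote spectators holding their internal hydrogen bonds. Each methyl group, the forecaster thought, could rotate to present a staggered face and soften the contact. The stiff fused rings and the hemmed-in hydrogens suggested a barrier somewhat above that of simple dimethylbiphenyl. At the start, methyl repulsion was expected to outweigh the weak conjugation, keeping the rings strongly twisted yet short of perpendicular.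

A: Now the calculation.

B: The potential was built to copy ωB97M-V in def2-TZVPD. The path runs from the first minimum through the transition state to the second minimum. Barriers start from the starting form, in gas-phase electronic energy. The computation yields a 16.5 kcal/mol barrier. The path began from one starting conformer.

A: How did the forecast do on that barrier?

B: The guess for the barrier, 8.0 kcal/mol, came out 8.5 kcal/mol too low.

A: And how do the two ends compare?

B: End minus start comes to 0.1 kcal/mol, and the two count as level.

A: What does the geometry look like at the top?

B: At the saddle point the twist about C8-C10 comes to 1°; it is about 70° in the first minimum and about 80° in the second minimum. The guess for the twist at the start, 72°, lay about 2° too wide. The dihedral angle C5-C8-C10-C1 measures 178° in the transition structure. Where C5 passes C3, H4···H3 closes to 1.87 Å at the saddle. Where C9 passes C1, the nearest approach is H9···H7 at 1.88 Å. At the saddle point C8-C10 stands at 1.52 Å; it is 1.49 Å in the first minimum and 1.49 Å in the second minimum. At the transition state the angle C8-C10-C1 comes to 126°; it is 121° in the first minimum and 120° in the second minimum.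

A: What was left out?

B: Only this passage was computed, not the one that brings C5 past C1.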